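What sits on the reacting atoms? In `C[C:5](F)=[C:7]=O` the carbon C5 bears a methyl group and a fluorine, and its neighbour C7 bears the doubly bonded oxygen. In `C1C[CH:4]=[CH:6]O1` a five-membered ring holds the double bond between C4 and C6. C6 is joined to the ring oxygen, and C4 to a methylene group.

Which bonds must change? C5-C6 forms and C7-C4 forms, which closes a four-membered ring fused to the five-membered one in `C[C@:5]1(F)[C:7](=O)[C@@H:4]2CCO[C@H:6]12`. C5-C7 drops to a single bond, and C4-C6 drops to a single bond as well. The carbon-oxygen double bond on C7 stays as a ketone.

How high would one put the climb from the structures alone? The forecaster reasoned that the ring oxygen pushes electron density onto C4, so that C4 should attack C7. It thought that positive character at C6 would be steadied by the oxygen lone pair. The forecaster argued that the fluorine should make its molecule more electrophilic. It expected the barrier of an ordinary thermal cycloaddition, eased by these effects.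

What would the reaction give back? The forecaster reasoned that two pi bonds are traded for two sigma bonds, and that the cumulated system should become a normal ketone. It expected the small ring to take back part of that gain.

Now a convention for the energies is needed: energies are given in electronic energy at ωB97M-V/def2-TZVP//B3LYP-D3(BJ)/def2-SVP in the gas phase, unless something else is named, and a barrier is counted from the separated molecules.

How high is the saddle point? The calculation finds a barrier in electronic energy above the separated molecules at ωB97M-V/def2-TZVP//B3LYP-D3(BJ)/def2-SVP in the gas phase that comes to -0.2 kcal/mol. The blind forecast of 22.0 kcal/mol for the barrier in electronic energy above the separated molecules at ωB97M-V/def2-TZVP//B3LYP-D3(BJ)/def2-SVP in the gas phase was 22.2 kcal/mol too high.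

Where does the product lie? The computed result is a reaction energy of -41.7 kcal/mol in electronic energy between the separate, relaxed molecules of the two sides at ωB97M-V/def2-TZVP//B3LYP-D3(BJ)/def2-SVP in the gas phase. On this second quantity, the blind forecast of -38.0 kcal/mol for the reaction energy in electronic energy between the separate, relaxed molecules of the two sides at ωB97M-V/def2-TZVP//B3LYP-D3(BJ)/def2-SVP in the gas phase was 3.7 kcal/mol too high.

What do other levels make of the same geometries? Set side by side, the barrier in electronic energy above the separated molecules in the gas phase, always with the saddle point and the minima on both sides as optimised at B3LYP-D3(BJ)/def2-SVP, comes to -5.7 kcal/mol at B3LYP-D3(BJ)/def2-SVP, -1.7 kcal/mol at B3LYP-D3(BJ)/def2-TZVP, -0.8 kcal/mol at M06-2X/def2-TZVP, -0.4 kcal/mol at ωB97X-D/6-311+G(d,p) and -0.2 kcal/mol at ωB97M-V/def2-TZVP. Against the geometry's own level, going from B3LYP-D3(BJ)/def2-SVP to B3LYP-D3(BJ)/def2-TZVP//B3LYP-D3(BJ)/def2-SVP, in electronic energy in the gas phase, raises the barrier, counted from the separated molecules, by 4.0 kcal/mol. Likewise, going from B3LYP-D3(BJ)/def2-SVP to M06-2X/def2-TZVP//B3LYP-D3(BJ)/def2-SVP, in electronic energy in the gas phase, raises the barrier, counted from the separated molecules, by 4.9 kcal/mol. And going from B3LYP-D3(BJ)/def2-SVP to ωB97X-D/6-311+G(d,p)//B3LYP-D3(BJ)/def2-SVP, in electronic energy in the gas phase, raises the barrier, counted from the separated molecules, by 5.3 kcal/mol.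

What does a surrounding medium do? For toluene, going from the gas phase to a conductor-like polarizable continuum model of toluene at B3LYP-D3(BJ)/def2-SVP, in electronic energy, moves the barrier, counted from the separated molecules, by 0.7 kcal/mol, which counts as about the same, and going from the gas phase to the SMD (solvation model based on density) continuum model of toluene at B3LYP-D3(BJ)/def2-SVP, in electronic energy, moves the barrier, counted from the separated molecules, by 0.5 kcal/mol, which counts as about the same. For acetonitrile, going from the gas phase to a conductor-like polarizable continuum model of acetonitrile at B3LYP-D3(BJ)/def2-SVP, in electronic energy, lowers the barrier, counted from the separated molecules, by 1.3 kcal/mol, and going from the gas phase to the SMD (solvation model based on density) continuum model of acetonitrile at B3LYP-D3(BJ)/def2-SVP, in electronic energy, lowers the barrier, counted from the separated molecules, by 1.5 kcal/mol.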